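`CC[B:1](CC)[CH2:8]/[CH:6]=[CH:3]/C(F)(F)F>>CC[B:1](CC)[C@@H:3](C(F)(F)F)[CH:6]=[CH2:8]`

`CC[B:1](CC)[CH2:8]/[CH:6]=[CH:3]/OC(F)(F)F>>CC[B:1](CC)[C@@H:3](OC(F)(F)F)[CH:6]=[CH2:8]`

Read from left to right, both reactions drawn here are of one class: each is a 1,3-borotropic shift of an allylboron compound.

What stays the same in the trifluoromethyl member and the trifluoromethoxy member is the boron end and the chain it sits on. In each starting molecule, B1 carries two ethyl groups and is bonded to C8, a methylene carbon at one end of a three-carbon chain. C8 is joined to C6, and C6 is joined by a double bond to C3 at the other end. In both reactions the new bond B1-C3 forms and B1-C8 breaks. In the same step, C8-C6 rises to a double bond and C6-C3 drops to a single bond. The two ethyl groups stay on boron throughout. The one group that is changed sits on C3: in the trifluoromethyl member it is a trifluoromethyl group, attached through its carbon, and in the trifluoromethoxy member it is a trifluoromethoxy group, attached through its oxygen. Either way, the group stands directly on an atom that picks up a bond to boron. In each product, C3 holds B1, one hydrogen and the changed group, and it is drawn as a stereocentre. The chain now ends in a terminal alkene, with C6 double-bonded to the methylene carbon C8.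

Each structure is the one optimised in the gas phase, with the solvent model added by a single-point calculation; the numbers compared are electronic energies at B3LYP-D3(BJ)/def2-SVP; the two barriers have the same kind of zero: the reactant at its lowest located minimum; gaps of 1.0 kcal/mol or less are left uncalled. The trifluoromethyl member comes to a barrier of 13.2 kcal/mol in the gas phase, the trifluoromethoxy member to one of 14.5 kcal/mol; between the two lies a gap of 1.3 kcal/mol, the trifluoromethyl member being the lower. In a conductor-like polarizable continuum model of acetonitrile, the trifluoromethyl member has a barrier of 13.4 kcal/mol and the trifluoromethoxy member one of 14.0 kcal/mol, a gap of 0.6 kcal/mol: too close to call. Between the gas phase and the conductor-like model of acetonitrile the two barriers move by +0.2 kcal/mol (the trifluoromethyl member) and -0.5 kcal/mol (the trifluoromethoxy member); the gap, the trifluoromethoxy member's barrier less the trifluoromethyl member's, goes from +1.3 kcal/mol to +0.6 kcal/mol: a move of 0.7 kcal/mol. Among 130 counted pairs that 95 reactions of the class form, a barrier's move has a median size of 2.6 kcal/mol, a gap's move one of 0.3 kcal/mol, and eight of ten gaps move by no more than 0.5 kcal/mol; the order that is called in the gas phase, in 88 pairs, stands in the conductor-like model of acetonitrile in 82, is turned round in none and is too close to call in 6; this pair is among those counted. For a further pair of this class, the gap in the gas phase carries over to the conductor-like model of acetonitrile as it is, within 0.5 kcal/mol in eight cases of ten; a single barrier is another matter: its median move, 2.6 kcal/mol, is at least twice the gap's, 0.3 kcal/mol; how true the continuum model is lies outside these numbers. For this pair the gap's move is 0.7 kcal/mol: beyond the 0.5 kcal/mol that covers eight cases of ten; and the order that is called in the gas phase cannot be called in the conductor-like model of acetonitrile.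

How often such an estimate holds was counted on some computed cases of the class; for further cases it may hold less often.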